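Begin with the ring of atoms in which the bonds change, and read that ring off the reaction as drawn: `C/[N:6]=[N+:2](\C)[N-:8]C(=O)C(F)(F)F.c1cncc([C:7]#[CH:9])c1>>C[N:6]1[N:2](C)[N:8](C(=O)C(F)(F)F)[CH:9]=[C:7]1c1cccnc1`. As drawn, from left to right, this step is a 1,3-dipolar cycloaddition of an azimine to an alkyne. Which atoms make up the ring? At the saddle point the reacting atoms form a ring of five: N6, N2 and N8 from the azimine, C7 and C9 from the alkyne.

Take the azimine. You see an open chain of three nitrogen atoms with N2 in the middle. N2 carries the formal positive charge and a methyl group. N6, at one end of the chain, carries a second methyl group and is joined to N2 by a double bond. N8, at the other end, carries the formal negative charge and a trifluoroacetyl group, whose carbonyl carbon is bonded to N8 and to a trifluoromethyl group. N2 and N8 are joined by a single bond.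

And the alkyne? You have a pyridine ring of six atoms, and one ring carbon stands between the ring nitrogen and the carbon that carries the alkyne. C7 is the alkyne carbon bonded to the pyridine ring. C9 is the terminal alkyne carbon and bears one hydrogen. A triple bond joins C7 and C9.

Which bonds change? Two new bonds form between the two molecules. N6-C7 forms, joining the methyl-bearing end of the chain to the alkyne carbon that carries the pyridine ring. N8-C9 forms, joining the trifluoroacetyl-bearing end to the alkyne carbon that carries the hydrogen. N6-N2 drops to a single bond, and C7-C9 drops from a triple to a double bond.

What is new in the product, `C[N:6]1[C:7](c2cccnc2)=[CH:9][N:8](C(=O)C(F)(F)F)[N:2]1C`? It has a new ring, closed by N6-C7 and N8-C9, with C7-C9 as its one double bond and with no formal charges as drawn. C7 now bears the pyridine ring, C9 its hydrogen, N6 and N2 their methyl groups, and N8 the trifluoroacetyl group.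

Both barriers count from the separated molecules, at B3LYP-D3(BJ)/def2-SVP, with geometries and harmonic frequencies of that level, as ideal gases at 298.15 K and 1 atm each; in this class two molecules meet at the saddle point. A Gibbs free energy of activation adds to the electronic barrier the changes in zero-point energy, thermal enthalpy and, times minus the temperature, entropy. This reaction's barrier: 4.9 kcal/mol in electronic energy, 18.5 kcal/mol in free energy; the correction is +13.6 kcal/mol. By itself the entropy term is +13.3 kcal/mol: two molecules that moved freely are one unit at the saddle point, and that motion is now vibration. Four in five of 338 counted reactions of the class show a correction from +12.1 kcal/mol to +14.7 kcal/mol, median +13.7 kcal/mol; here it lies inside that range. For a further reaction of the class: its electronic barrier plus 13.7 kcal/mol, margin 1.6 kcal/mol: enough in at least four of five counted reactions. This reaction's own sum, 18.6 kcal/mol, misses the computed 18.5 kcal/mol by 0.1 kcal/mol: inside the margin.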